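Take the bonds in `FC(F)[CH2:5][OH:8].C[C:9](C)=[N:2]c1ccccc1F>>FC(F)[CH:5]=[O:8].C[CH:9](C)[NH:2]c1ccccc1F`: H5-C9 and H8-N2 have to form, and H5-C5 and O8-H8 have to break. So H5 passes from C5 to C9, and H8 passes from O8 to N2. C5-O8 rises to a double bond, and C9-N2 drops to a single bond. The step drawn here, read from left to right, is an uncatalysed transfer of two hydrogens from an alcohol to an imine.

Where was the saddle point found? At B3LYP-D3(BJ)/def2-SVP: the saddle point and the minima on both sides were optimised there, and every other level you meet today is a single point on those geometries. That leaves you two questions. How high is the barrier at each level? And how far does each number lie from the one at the geometry's own level?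

For what comes now, unless the sentence names something else, read every energy as electronic energy at B3LYP-D3(BJ)/def2-SVP in the gas phase and every barrier as measured from the separated molecules.

Begin with the geometry's own level. The calculation gives a barrier that comes to 16.0 kcal/mol above the separated molecules, in electronic energy at B3LYP-D3(BJ)/def2-SVP in the gas phase. Keep the structures and take the next level, and you have a barrier that comes to 17.9 kcal/mol above the separated molecules, in electronic energy at B3LYP-D3(BJ)/6-31G(d)//B3LYP-D3(BJ)/def2-SVP in the gas phase. The third level yields a barrier that comes to 24.9 kcal/mol above the separated molecules, in electronic energy at M06-2X/6-31G(d)//B3LYP-D3(BJ)/def2-SVP in the gas phase. For the fourth, write down a barrier that comes to 20.2 kcal/mol above the separated molecules, in electronic energy at ωB97X-D/def2-SVP//B3LYP-D3(BJ)/def2-SVP in the gas phase. And the fifth? It comes out with a barrier that comes to 26.8 kcal/mol above the separated molecules, in electronic energy at ωB97X-D/def2-TZVP//B3LYP-D3(BJ)/def2-SVP in the gas phase.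

Now look at the two ends of the step, in the same order of levels. The geometry's own level has a reaction energy of 1.4 kcal/mol between the separate, relaxed molecules of the two sides, in electronic energy at B3LYP-D3(BJ)/def2-SVP in the gas phase. The second entry in your notes is a reaction energy of 2.1 kcal/mol between the separate, relaxed molecules of the two sides, in electronic energy at B3LYP-D3(BJ)/6-31G(d)//B3LYP-D3(BJ)/def2-SVP in the gas phase. The third is a reaction energy of 3.1 kcal/mol between the separate, relaxed molecules of the two sides, in electronic energy at M06-2X/6-31G(d)//B3LYP-D3(BJ)/def2-SVP in the gas phase. Then you note a reaction energy of 0.3 kcal/mol between the separate, relaxed molecules of the two sides, in electronic energy at ωB97X-D/def2-SVP//B3LYP-D3(BJ)/def2-SVP in the gas phase. The last entry is a reaction energy of 1.5 kcal/mol between the separate, relaxed molecules of the two sides, in electronic energy at ωB97X-D/def2-TZVP//B3LYP-D3(BJ)/def2-SVP in the gas phase.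

Back to the barrier, then, and to your second question. Here is the level that comes next to the geometry's own: set against B3LYP-D3(BJ)/def2-SVP, B3LYP-D3(BJ)/6-31G(d)//B3LYP-D3(BJ)/def2-SVP raises the barrier, counted from the separated molecules, by 1.9 kcal/mol; both barriers are in electronic energy in the gas phase. What about the third level? Here, set against B3LYP-D3(BJ)/def2-SVP, M06-2X/6-31G(d)//B3LYP-D3(BJ)/def2-SVP raises the barrier, counted from the separated molecules, by 8.9 kcal/mol; both barriers are in electronic energy in the gas phase. For the fourth, set against B3LYP-D3(BJ)/def2-SVP, ωB97X-D/def2-SVP//B3LYP-D3(BJ)/def2-SVP raises the barrier, counted from the separated molecules, by 4.2 kcal/mol; both barriers are in electronic energy in the gas phase. And for the fifth, set against B3LYP-D3(BJ)/def2-SVP, ωB97X-D/def2-TZVP//B3LYP-D3(BJ)/def2-SVP raises the barrier, counted from the separated molecules, by 10.8 kcal/mol; both barriers are in electronic energy in the gas phase.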